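The methyl member is drawn as `C/[N:3]=[N+:2](\C)[N-:7]C(=O)CC#N.C[C:9]#[CH:4]>>C[N:3]1[N:2](C)[N:7](C(=O)CC#N)[CH:4]=[C:9]1C`, and the chloro member differs in one partner alone, the alkyne `[CH:4]#[C:9]Cl`. Both members share the partner `C/[N:3]=[N+:2](\C)[N-:7]C(=O)CC#N`, which has a methyl group on N3, a second methyl group on N2 and a cyanoacetyl group on N7. On the alkyne, C4 carries hydrogen and C9 carries the group that varies, methyl in one member and chloro in the other. That group therefore sits directly on an atom that gains a bond. N3-C9 forms, N7-C4 forms, and a five-membered ring closes. In the same step N3-N2 drops to a single bond, and the triple bond C9-C4 is drawn as a double bond in the product.

The forecaster reasoned that the cyanoacetyl group would pull electron density out of N7. It reasoned that the reactivity of this partner would then depend on how low the alkyne's empty orbital would lie and how easily the alkyne would bend. The forecaster expected the chloro group to lower that orbital and to make the alkyne easier to bend. A methyl group was thought to raise the orbital and to give a somewhat stiffer triple bond. The forecaster expected the chloro member to have the lower barrier and guessed how wide the gap would be.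

The level is ωB97M-V/def2-TZVP//B3LYP-D3(BJ)/def2-SVP in the gas phase and the energies are given in electronic energy, unless something else is named; a barrier is counted from the separated molecules. On the direction of the effect, the blind forecast that the chloro member would have the lower barrier holds: the barrier in electronic energy above the separated molecules at ωB97M-V/def2-TZVP//B3LYP-D3(BJ)/def2-SVP in the gas phase for the methyl member, 13.5 kcal/mol, is higher than that for the chloro member, 11.5 kcal/mol. The blind forecast of 2.5 kcal/mol for the gap by which the chloro member would lie below the other, both barriers taken in electronic energy above the separated molecules at ωB97M-V/def2-TZVP//B3LYP-D3(BJ)/def2-SVP in the gas phase, came out 0.5 kcal/mol too large, which counts as a hit. From one member to the other, the barrier in electronic energy above the separated molecules at ωB97M-V/def2-TZVP//B3LYP-D3(BJ)/def2-SVP in the gas phase of the chloro member lies 2.0 kcal/mol below that of the methyl member.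

Next come the two transition states. Charges are IAO charges and bond orders are Wiberg bond orders in the IAO basis, at B3LYP-D3(BJ)/def2-SVP. The varied group stands on C9, and the bond to ask about is N3-C9, with N7-C4 as its partner at the other alkyne carbon. At the transition state of the methyl member, N7-C4 and N3-C9 are about equally far along, and at the transition state of the chloro member, N7-C4 and N3-C9 are about equally far along. For the position along the path, the transition state is early in both members. Across the reacting atoms, the two members are about the same in the mean share of their change in bond order that the two forming bonds have made, the charge on N3, the charge on N7, the charge on C4 and the synchronicity, all at the transition state. On C9, the atom that carries the varied group, the charge on C9 at the transition state of the chloro member, -0.12 e, is more negative than that at the transition state of the methyl member, -0.03 e.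

The step ends in the rings `CC1=CN(C(=O)CC#N)N(C)N1C` and `CN1C(Cl)=CN(C(=O)CC#N)N1C`, and for these the reaction energy in electronic energy between the separate, relaxed molecules of the two sides at ωB97M-V/def2-TZVP//B3LYP-D3(BJ)/def2-SVP in the gas phase for the methyl member, -60.8 kcal/mol, is higher than that for the chloro member, -65.7 kcal/mol. Last comes the same pair of barriers at the geometry's own level: the barrier in electronic energy above the separated molecules at B3LYP-D3(BJ)/def2-SVP in the gas phase for the chloro member, 5.9 kcal/mol, is lower than that for the methyl member, 7.9 kcal/mol.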